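What has to be known first is what moves: `CC[CH2:1]/[C:9](OC)=[CH:2]\[CH:10]=[CH:7]/[CH:11]=[CH2:3]>>CC/[CH:1]=[C:9](OC)/[CH:2]=[CH:10]\[CH:7]=[CH:11]/[CH3:3]`. The forecaster thought of one hydrogen crossing a conjugated triene from end to end. As drawn, from left to right, this step is a [1,7]-sigmatropic hydrogen shift.

What can be read off the drawing before any energy is asked for? H1 sits on C1, which also carries the ethyl group and is joined to C9. C9 bears the methoxy group. C3 is the methylene end of the chain. H1-C1 breaks and H1-C3 forms. The double bonds drawn at C9-C2, C10-C7 and C11-C3 move over by one position, and the product shows C1-C9, C2-C10 and C7-C11 as double bonds.

What must the chain do to carry H1 across? The forecaster pictured the triene coiling into a helix that brings C1 and C3 within reach of H1.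

How high should the climb be? The forecaster thought the methoxy group on C9 would ease the departure of H1 and lower the barrier somewhat. It expected the entropic cost of locking the flexible triene into a tight helix to work against that. The forecaster judged the barrier by weighing these two effects.

Where should H1 stand at the top of the climb? The forecaster reasoned that the two ends would be well balanced because both sides would hold a conjugated triene and an enol ether. It expected the more substituted double bond of the product to make the step mildly downhill. The forecaster inferred that H1 should sit roughly midway between C1 and C3. It expected H1-C1 to be slightly shorter than H1-C3 because of that mild slope. Both bonds should be stretched well beyond a normal carbon-hydrogen bond. The forecaster concluded that the transition state would be central.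

Each of these claims needs a number, and each number needs a convention. For the energies, unless something else is named, an energy here is a free energy (harmonic, 1 M) at ωB97M-V/def2-TZVP on geometries from B3LYP-D3(BJ)/def2-SVP in the gas phase, and a barrier is counted from the reactant at its lowest located minimum.

What does the climb cost? The calculation gives a barrier in free energy (harmonic, 1 M) above the reactant at its lowest located minimum at ωB97M-V/def2-TZVP//B3LYP-D3(BJ)/def2-SVP in the gas phase that comes to 29.5 kcal/mol. The blind forecast of 24.0 kcal/mol for the barrier in free energy (harmonic, 1 M) above the reactant at its lowest located minimum at ωB97M-V/def2-TZVP//B3LYP-D3(BJ)/def2-SVP in the gas phase lies 5.5 kcal/mol under the calculated value.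

How do the two sides of the step compare? The computed balance is a reaction energy in free energy (harmonic, 1 M) between the separate, relaxed molecules of the two sides at ωB97M-V/def2-TZVP//B3LYP-D3(BJ)/def2-SVP in the gas phase that comes to 3.5 kcal/mol.

Now the geometry, taken one bond at a time, starting with the bond that breaks. The path opens with an H1-C1 distance of 1.11 Å at the reactant end of the path. Next comes an H1-C1 distance of 1.39 Å at the transition state. The forecast of 1.40 Å for H1-C1 is 0.01 Å longer than the calculated value and counts as a hit.

What about the other side of the migrating hydrogen? The path ends with an H1-C3 distance of 1.11 Å at the product end of the path. The optimised saddle point has an H1-C3 distance of 1.36 Å at the transition state. The forecast of 1.45 Å for H1-C3 is 0.09 Å longer than the calculated value and counts as a hit. Set side by side, H1-C3 at the transition state, 1.36 Å, and H1-C1, 1.39 Å, are about the same.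

Lengths alone leave open how much of each bond survives, so a second measure is needed. By bond order is meant the Wiberg bond order in the IAO basis, by charge the IAO charge, at B3LYP-D3(BJ)/def2-SVP. Around the migrating hydrogen the saddle point has a bond order of 0.43 for H1-C1 at the transition state and a bond order of 0.47 for H1-C3. In the chain the saddle point has a bond order of 1.29 for C1-C9, a bond order of 1.43 for C2-C10 and a bond order of 1.46 for C7-C11. Next to these stand a bond order of 1.36 for C9-C2, a bond order of 1.40 for C10-C7 and a bond order of 1.36 for C11-C3.

Does charge move as H1 travels? Each atom has to be compared with itself. The hydrogen appears as H1 with a charge of 0.13 e at the reactant end of the path and H1 with a charge of 0.15 e at the transition state. The carbon it leaves appears as C1 with a charge of -0.24 e at the reactant end of the path and C1 with a charge of -0.20 e at the transition state. The carbon it reaches appears as C3 with a charge of -0.29 e at the reactant end of the path and C3 with a charge of -0.35 e at the transition state.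

How far has the change gone at the saddle point? H1-C1 has made 54% of its change in bond order, and H1-C3 has made 50% of its change in bond order. The two forming and breaking bonds have made 52% of their change in bond order on average. The calculation assigns a synchronicity of 0.97 at the transition state. H1-C1 and H1-C3 are about equally far along at the transition state. The path has a single stage. The blind forecast that the transition state would be central holds: the saddle point is central.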